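`[H]/N=[CH:3]\[N:2](C)[N:7]=[C:4](C)C`

Let us draw the ring in which the bonds change: at the saddle point the reacting atoms N2, C3 and N7 form a ring of three atoms. We write the reactant as `[H]/N=[CH:3]\[N:2](C)[N:7]=[C:4](C)C`. C3 is the carbon of the imine group, and it hangs on N2, the nitrogen that also bears a methyl group. N2 is bonded to N7, and N7 is double-bonded to C4, the carbon with two methyl groups. The product is `[H]/N=[CH:3]\[N+:7](=[C:4](C)C)[N-:2]C`. Reading one drawing against the other, N2-C3 breaks and C3-N7 forms, so the imine carbon moves from one nitrogen to its neighbour while the nitrogen-nitrogen bond stays in place. In the product drawing N7 carries a formal positive charge and N2 a formal negative one; the reactant drawing has no formal charges at all.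

What do we want to know? How high is the saddle point of this shift, and how much does that height move when we keep the structures and change the level of theory? Before any number goes on the board we fix the convention: energies are given in electronic energy at B3LYP-D3(BJ)/def2-SVP in the gas phase, unless something else is named, and a barrier is counted from the minimum at the reactant end of the path.

On its own geometries, the calculation gives a 57.1 kcal/mol barrier in electronic energy above the minimum at the reactant end of the path at B3LYP-D3(BJ)/def2-SVP in the gas phase. For the other end of the path it gives a reaction energy of 38.4 kcal/mol in electronic energy between the minima at the two ends of the path at B3LYP-D3(BJ)/def2-SVP in the gas phase.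

Now we go through the other levels as single points, beginning with the same functional without its dispersion term. There the calculation gives a 57.3 kcal/mol barrier in electronic energy above the minimum at the reactant end of the path at B3LYP/def2-SVP//B3LYP-D3(BJ)/def2-SVP in the gas phase. Against our starting value, going from B3LYP-D3(BJ)/def2-SVP to B3LYP/def2-SVP//B3LYP-D3(BJ)/def2-SVP, in electronic energy in the gas phase, moves the barrier, counted from the minimum at the reactant end of the path, by 0.1 kcal/mol, which counts as about the same. The reaction energy comes out as a reaction energy of 39.4 kcal/mol in electronic energy between the minima at the two ends of the path at B3LYP/def2-SVP//B3LYP-D3(BJ)/def2-SVP in the gas phase.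

Next we change both functional and basis set. The calculation then gives a 56.9 kcal/mol barrier in electronic energy above the minimum at the reactant end of the path at M06-2X/def2-TZVP//B3LYP-D3(BJ)/def2-SVP in the gas phase, and going from B3LYP-D3(BJ)/def2-SVP to M06-2X/def2-TZVP//B3LYP-D3(BJ)/def2-SVP, in electronic energy in the gas phase, moves the barrier, counted from the minimum at the reactant end of the path, by 0.3 kcal/mol, which counts as about the same. For the two ends we get a reaction energy of 40.7 kcal/mol in electronic energy between the minima at the two ends of the path at M06-2X/def2-TZVP//B3LYP-D3(BJ)/def2-SVP in the gas phase.

The remaining functional uses that same basis set. Here the calculation gives a 58.4 kcal/mol barrier in electronic energy above the minimum at the reactant end of the path at ωB97M-V/def2-TZVP//B3LYP-D3(BJ)/def2-SVP in the gas phase, along with a reaction energy of 41.2 kcal/mol in electronic energy between the minima at the two ends of the path at ωB97M-V/def2-TZVP//B3LYP-D3(BJ)/def2-SVP in the gas phase. And what of the shift for this one? By the calculation, going from B3LYP-D3(BJ)/def2-SVP to ωB97M-V/def2-TZVP//B3LYP-D3(BJ)/def2-SVP, in electronic energy in the gas phase, raises the barrier, counted from the minimum at the reactant end of the path, by 1.2 kcal/mol.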